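You want the bonds that have to be made and broken, named by their labels, and you read them off this drawing: `O=[C:6]=[CH:8]Cl.C[C:9]1=[CH:2]C1>>C[C@@:9]12C[C@@H:2]1[C:6](=O)[C@H:8]2Cl`. The step drawn here, read from left to right, is a [2+2] cycloaddition of a ketene with an alkene to a cyclobutanone. Which bonds are new? C8-C9 forms, and C6-C2 forms. Does anything break outright? Nothing does: the two remaining changes each turn a drawn double bond into a single one. C8-C6 drops to a single bond, and C2-C9 drops to a single bond.

Now, what does each molecule bring? The left-hand molecule, `O=[C:6]=[CH:8]Cl`, is a ketene: an oxygen is double-bonded to C6, and C6 is double-bonded to C8. C8 carries a chlorine and a hydrogen. The right-hand molecule, `C[C:9]1=[CH:2]C1`, is a cyclopropene: a three-membered ring of C9, C2 and one methylene carbon, with the double bond between C9 and C2. What sits at those two atoms? C9 bears a methyl group, C2 bears a hydrogen, and each is also bonded to the methylene carbon. Now pair the ends: C8, the carbon with the chlorine, joins the methyl-bearing C9, and C6 joins C2, the carbon with the hydrogen.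

And the product, `C[C@@:9]12C[C@@H:2]1[C:6](=O)[C@H:8]2Cl`? What is new in it is a four-membered ring of C6, C2, C9 and C8, which shares C2-C9 with the three-membered ring. C6 is now a ketone carbon in that ring. The drawing fixes the configuration at C9, C2 and C8.

Barriers from the separated molecules, in electronic energy, in the gas phase, on geometries optimised at B3LYP-D3(BJ)/def2-SVP. From B3LYP-D3(BJ)/def2-SVP to B3LYP-D3(BJ)/def2-TZVP this step's barrier goes from 5.7 kcal/mol to 7.3 kcal/mol: by +1.6 kcal/mol. The class's own record, 87 steps computed alike: a median move of +2.9 kcal/mol, eight of ten from +2.0 kcal/mol to +4.0 kcal/mol: this step lies under the lower end of that span. The barrier at B3LYP-D3(BJ)/def2-SVP with the class's median added came within 1.1 kcal/mol of the barrier at B3LYP-D3(BJ)/def2-TZVP in eight of ten or more of these steps: allow for as much on a next step of the class. This step's own sum, 8.6 kcal/mol, misses its barrier at B3LYP-D3(BJ)/def2-TZVP by 1.3 kcal/mol: more than the allowance; without the median added the miss is 1.6 kcal/mol; this step is itself among the 87 steps counted.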